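`C=CC[N+:8](=[CH2:9])[O-:7].N#C/[CH:4]=[CH:5]\C#N>>C=CC[N:8]1[CH2:9][C@@H:4](C#N)[C@@H:5](C#N)[O:7]1`

`C1CC1[N+:8](=[CH2:9])[O-:7].N#C/[CH:4]=[CH:5]\C#N>>N#C[C@@H:4]1[CH2:9][N:8](C2CC2)[O:7][C@@H:5]1C#N`

The two reactions drawn here belong to one class: read from left to right, each is a 1,3-dipolar cycloaddition of a nitrone to an alkene.

In both reactions the alkene is the same: a carbon-carbon double bond between C4 and C5, with one cyano group on each of those carbons, the two cyano groups cis as drawn. The other partner in both is a nitrone with the same working end: a methylene carbon, C9, double-bonded to a positively charged nitrogen, N8, which also carries a negatively charged oxygen, O7. Two bonds form, C9-C4 and O7-C5. C9-N8 drops to a single bond, C4-C5 drops to a single bond, and the drawn product carries no formal charges. The one change is the group on N8. The allyl member has a three-carbon chain there, joined through its methylene carbon and ending in a carbon-carbon double bond that takes no part as drawn. The cyclopropyl member has a three-membered carbon ring there, joined through one ring carbon. N8 is the end of neither new bond; it stands next to C9 and O7, each of which takes on a new bond. Each product is an isoxazolidine, a saturated five-membered ring of O7, N8, C9, C4 and C5, with cyano groups on C4 and C5 and the allyl or cyclopropyl group on N8.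

Either member's barrier starts from the separated molecules; the level B3LYP-D3(BJ)/def2-SVP and the gas phase apply to every barrier here; both kinds of energy are computed on one set of geometries, optimised at B3LYP-D3(BJ)/def2-SVP, with the harmonic frequencies from there; gaps of 1.0 kcal/mol or less are left uncalled; to get the zero-point-corrected energy, the harmonic vibrations' zero-point energy is added to the electronic energy. Each member's transition state is the exo one; the endo paths are not compared here. In electronic energy, the allyl member has a barrier of 2.2 kcal/mol and the cyclopropyl member one of 3.9 kcal/mol; the gap is 1.7 kcal/mol, and the lower barrier is the allyl member's. For the allyl member the barrier in the zero-point-corrected energy is 3.7 kcal/mol, for the cyclopropyl member it is 5.3 kcal/mol; the gap is 1.6 kcal/mol, and the lower barrier is the allyl member's. With the change of the kind of energy the allyl member's barrier moves by +1.5 kcal/mol and the cyclopropyl member's by +1.4 kcal/mol; taken as the cyclopropyl member's barrier less the allyl member's, the gap is +1.7 kcal/mol in electronic energy and +1.6 kcal/mol in the zero-point-corrected energy, a move of 0.1 kcal/mol. Over 211 counted pairs, made of 286 reactions of this class, by size, the median move is 1.6 kcal/mol for a barrier and 0.2 kcal/mol for a gap, and eight gaps of ten move by 0.5 kcal/mol or less; where the gap is called in electronic energy, in 136 pairs, the order holds in the zero-point-corrected energy in 127, turns in none and is too close to call in 9; this pair is one of those counted. If a further pair of this class is in question, the estimate of the gap in the zero-point-corrected energy is the gap in electronic energy, to within 0.5 kcal/mol in eight cases of ten; a single barrier is another matter: its median move, 1.6 kcal/mol, is at least twice the gap's, 0.2 kcal/mol; what is counted is what the change of the kind of energy does to a pair's gap, not the error of the harmonic treatment. The gap of this pair moves by 0.1 kcal/mol, which lies within the 0.5 kcal/mol that covers eight cases of ten; the order of the two holds, with the allyl member the lower in electronic energy as in the zero-point-corrected energy.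

How often such an estimate holds was counted on some computed cases of the class; for further cases it may hold less often.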